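The bonds to be made and broken stand in the labelled reaction `c1ccc([C:9](=[O:1])[N-:5][N+:2]#[C:7]c2ccccn2)cc1>>c1ccc(-[c:9]2[o:1][c:7](-c3ccccn3)[n:2][n:5]2)cc1`. The step drawn here, read from left to right, is a ring closure of an N-acyl nitrile imine to a 1,3,4-oxadiazole. One bond is made, C7-O1, and no bond is broken outright; three other bonds between the labelled atoms change their order. In the reactant, C9 carries a phenyl ring, a double bond to O1 and a single bond to N5. N5 bears a formal negative charge and has two neighbours, C9 and N2. N2 bears a formal positive charge and is joined to C7 by a triple bond. C7 has one other substituent, a pyridine ring attached through the ring carbon next to the pyridine nitrogen. The atoms that take part form an open chain of five, running O1, C9, N5, N2, C7, with O1 at one end and C7 at the other. The two formal charges stand on the adjacent atoms N5 and N2, and the molecule as a whole is neutral. Joining the two ends of the chain closes the ring: C7-O1 forms. In the same step, C9-O1 drops to a single bond, N5-C9 rises to a double bond, and C7-N2 drops from a triple to a double bond. The product has a new five-membered ring of O1, C7, N2, N5 and C9 with no formal charge on either nitrogen; C9 now bears the phenyl ring and a bond to N5 of double character, and C7 bears the pyridine ring and the new bond to O1. Both barriers are electronic energies in the gas phase, counted from the reactant at its lowest located minimum, on geometries from B3LYP-D3(BJ)/def2-SVP. -3.5 kcal/mol: by so much this step's barrier moves from M06-2X/def2-TZVP, 8.8 kcal/mol, to ωB97M-V/def2-TZVP, 5.3 kcal/mol. The 49 steps of its class computed alike show -3.3 kcal/mol in the median for that change, eight of ten between -3.6 kcal/mol and -3.2 kcal/mol: this step lies inside that span. The barrier at M06-2X/def2-TZVP with the class's median added came within 0.3 kcal/mol of the barrier at ωB97M-V/def2-TZVP in eight of ten or more of these steps: allow for as much on a next step of the class. For this step the sum is 5.5 kcal/mol and the barrier at ωB97M-V/def2-TZVP 5.3 kcal/mol: 0.2 kcal/mol apart, within the allowance; without the median added the miss is 3.5 kcal/mol; this step is one of the 49 steps counted.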